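In `C=[C:8]([C:7](O)=[O:3])[NH:6]N` the reacting atoms lie where three groups meet. The molecule is an acrylic acid with a hydrazine substituent on its alpha carbon. C8 carries a terminal methylene group through a double bond, and it carries the hydrazine chain through N6, which bears one hydrogen and a terminal amino group. C7, bonded to C8, is the carbon of the carboxylic acid group: O3 is its carbonyl oxygen, joined by a double bond, and a hydroxyl group is its remaining substituent. N6 stands on C8 and O3 on C7, on neighbouring carbons. The reactant holds no ring, and both structures are drawn neutral. The step as drawn is `C=[C:8]([C:7](O)=[O:3])[NH:6]N>>C=[C:8]1[O:3][C@:7]1(O)[NH:6]N`. Its class: steps of two public data sets, computed anew, in which bonds between the same elements form, break and change their order in the same pattern.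

Read from the drawing, the hydrazine chain changes carbon, and the carbonyl oxygen takes up the place on C8 that the chain leaves. Four bonds among four atoms change: N6-C8 breaks, N6-C7 forms, C8-O3 forms, and C7-O3 drops to a single bond. The carbon-carbon bond between C7 and C8 stays as drawn, and so do the methylene double bond, the nitrogen-nitrogen bond and the hydroxyl group on C7. No hydrogen changes its atom. What is new in `C=[C:8]1[O:3][C@:7]1(O)[NH:6]N` is a three-membered oxirane ring of C7, C8 and O3. C8 now bears the ring oxygen beside its exocyclic methylene group, and C7 now bears the hydrazine chain through N6 beside its hydroxyl group, and is drawn as a stereocentre of defined configuration. At the saddle point the reacting atoms form a ring of four atoms.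

Both barriers are electronic energies in the gas phase, counted from the minimum at the reactant end of the path, on geometries from B3LYP-D3(BJ)/def2-SVP. This step's barrier is 99.7 kcal/mol at M06-2X/def2-TZVP and 96.7 kcal/mol at ωB97M-V/def2-TZVP: it moves by -3.0 kcal/mol. Of its class 96 steps are computed alike: for them that move has a median of -0.6 kcal/mol, and eight of ten lie between -2.4 kcal/mol and +0.5 kcal/mol: this step lies under the lower end of that span. Add the class's median to a barrier at M06-2X/def2-TZVP: in eight of ten or more of these steps the sum lay within 1.8 kcal/mol of the barrier at ωB97M-V/def2-TZVP; on a next step of the class allow for as much. For this step the sum is 99.1 kcal/mol and the barrier at ωB97M-V/def2-TZVP 96.7 kcal/mol: 2.4 kcal/mol apart, outside the allowance; without the median added the miss is 3.0 kcal/mol; this step is one of the 96 steps counted.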